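In the reaction `N#C[C@H:8]1[C:3](=O)[CH:6]=[C:4]1c1ccncc1>>N#C/[CH:8]=[C:4](\c1ccncc1)[CH:6]=[C:3]=O`, a cyano group sits on C8, a pyridyl group sits on C4 through the ring carbon para to its nitrogen, and the ketone carbon C3 stands next to C8. As drawn, from left to right, this step is an electrocyclic ring opening of a cyclobutenone to a vinylketene. The reactant `N#C[C@H:8]1[C:3](=O)[CH:6]=[C:4]1c1ccncc1` is built on a four-membered carbocycle that holds one ketone and one carbon-carbon double bond. Its ring consists of C3, C6, C4 and C8 in that sequence, with C8 closing back onto C3. C6 bears one hydrogen and carries the ring double bond to C4. C8 is a stereocentre, bearing one hydrogen and the cyano group besides its two ring neighbours. The product `N#C/[CH:8]=[C:4](/[CH:6]=[C:3]=O)c1ccncc1` is a vinylketene whose open chain reads C8, C4, C6, C3, with the oxygen on the C3 end. The C3-C8 bond breaks, and the carbocycle is lost with it. No new connection between atoms appears. C3-C6 rises to a double bond, which gives the ketene unit. C6-C4 drops to a single bond. C4-C8 rises to a double bond, drawn with the cyano group cis to the pyridyl group, and C8 is a stereocentre no longer. One set of geometries, optimised at B3LYP-D3(BJ)/def2-SVP, serves both levels; a reaction energy is the difference between the minima at the two ends of the path; the comparison is of electronic energies in the gas phase. This step's reaction energy reads -5.1 kcal/mol at M06-2X/def2-TZVP and -2.8 kcal/mol at ωB97M-V/def2-TZVP; that is a shift of +2.3 kcal/mol. In this class, with 127 steps counted, the median shift is +2.6 kcal/mol and eight of ten fall between +2.1 kcal/mol and +3.4 kcal/mol; among those counted, this step lies inside that span. As to a further step of the class, the class's rule gives that step's reaction energy at ωB97M-V/def2-TZVP as the one at M06-2X/def2-TZVP plus 2.6 kcal/mol, give or take 0.8 kcal/mol, as far as that span reaches from the median; the margin is on the shift between the two levels alone, not on how accurate either level is. For this step the rule yields -5.1 kcal/mol plus 2.6 kcal/mol, that is -2.5 kcal/mol; the value computed at ωB97M-V/def2-TZVP is -2.8 kcal/mol, 0.3 kcal/mol away, inside the margin; the rule aside, 2.3 kcal/mol separates the value at M06-2X/def2-TZVP from the value at ωB97M-V/def2-TZVP.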